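The forecaster could see the structures, the bonds that change, the level and the medium, and it could see no number from the calculation. The step as drawn is `c1(OC(F)(F)F)ccc(cc1)S(=O)(=O)N[c:4]1cc2sc(nc2[cH:8][cH:5]1)SCC(c1ccc2c(cccc2)c1)=O.[CH3:6]>>c12c(nc(s2)SCC(c2cc3c(cc2)cccc3)=O)[CH:8][C@@H:5]([C:4](=C1)NS(=O)(=O)c1ccc(cc1)OC(F)(F)F)[CH3:6]`.

The drawing shows an attack of a small carbon radical on a carbon of a six-membered aromatic ring.

Read the drawing as a bench chemist would. In the reactant, C5 is a ring carbon with one hydrogen, in the six-membered carbon ring that is fused to the ring holding sulfur and nitrogen. Its neighbours are C4, which bears the sulfonamide nitrogen, and C8, which bears one hydrogen. In the product, C5 carries the methyl carbon C6 and its own hydrogen, and C8 carries the unpaired electron. One bond forms, C5-C6, and none breaks. C8-C5 falls to a single bond, and so does C5-C4.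

The forecaster reasoned that the loss of aromatic character in the six-membered ring would set the basic cost of the step. It thought that the methyl radical would be nearly neutral, and that polar effects should be small. The forecaster argued that the fused ring should make the benzo part less fully aromatic than plain benzene. It also reasoned that the developing radical could spread into the heterocycle. The sulfonamide nitrogen on C4 was thought to be a mild donor with only a slight effect. The barrier was expected to come out slightly under that for the same addition to plain benzene. The forecaster assumed an exothermic step with an early transition state. It concluded that the forming C5-C6 bond should be long there.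

Now for the energies: numbers mean gas-phase electronic energy, counted from the separate molecules.

Both geometries and energies were obtained with OrbMol v2, which is a neural network potential.

The overall step comes with a -16.7 kcal/mol reaction energy, between the separate, relaxed molecules of the two sides. Methyl attack at C5 has a 9.9 kcal/mol barrier. One initial conformer stands behind the barrier.

The blind guess of 7.0 kcal/mol for the barrier ended up 2.9 kcal/mol too low.

Next come the two ring bonds at the attacked carbon. The optimised structures give C5-C4 at 1.40 Å at the reactant end of the path, a C5-C4 distance of 1.43 Å in the transition structure and a C5-C4 distance of 1.51 Å at the product end of the path. On the other side of C5, the calculation shows C8-C5 at 1.38 Å at the reactant end, a C8-C5 distance of 1.41 Å at the saddle and a C8-C5 distance of 1.50 Å at the path's end.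

That leaves the new bond. The computed structures show C5-C6 of length 1.54 Å at the path's end and a C5-C6 distance of 2.18 Å in the transition structure.

The guess of 2.30 Å for C5-C6 came out 0.12 Å too long. The potential imitates ωB97M-V/def2-TZVPD. The energy of the separated reactants was raised by four tenths of a kcal/mol, to agree with DFT on steps of this kind.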